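`CO/C(C)=[C:8](\[NH2+:4]c1ccc(C#N)cc1)[O-:7].[OH2:2]`

Trust nothing until the bonds are named. H4-O2 and O7-H2 have to form; H4-N4 and O2-H2 have to break. The reaction as drawn is `CO/C(C)=[C:8](\[NH2+:4]c1ccc(C#N)cc1)[O-:7].[OH2:2]>>CO/C(C)=[C:8](\[NH:4]c1ccc(C#N)cc1)[OH:7].[OH2:2]`. The step drawn here, read from left to right, is a proton transfer step of an addition of a nitrogen nucleophile to a heterocumulene (the proton moves in the zwitterion over one relay molecule).

Now check the drawing atom by atom. C8 carries N4 and O7, and a double bond joins C8 to the carbon with the methoxy and methyl groups. N4 also carries a benzene ring with a cyano group. On the left N4 holds two hydrogens, H4 among them, and a positive charge, while O7 holds a negative charge. On the right N4 holds one hydrogen, O7 holds the former H2, and neither atom has a formal charge. The second molecule is water on both sides, yet it is a different water: O2 enters with H2 and leaves with H4. So O2 must take one proton and hand over another. What needs checking is where H4 and H2 stand along the path, where the transition state lies, and whether the bonds change at one pace.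

Ground rules for the figures: barriers are counted from the complex of the two partners; unless something else is named they are given in electronic energy, in a conductor-like polarizable continuum model of water, at B3LYP-D3(BJ)/ma-def2-SVP (with p functions on hydrogen); the geometries were optimised in that medium too. For the bonds, the bond orders are of Wiberg's kind, in the IAO basis.

Where do H4 and H2 stand on the climb? At 25% of the stretch of the path in which the bonds change the electronic energy at B3LYP-D3(BJ)/ma-def2-SVP (with p functions on hydrogen) in a conductor-like polarizable continuum model of water is 3.2 kcal/mol above the complex of the two partners, with H4-O2 at 1.50 Å (bond order 0.20), O7-H2 at 1.45 Å (0.24), H4-N4 at 1.08 Å (0.67), O2-H2 at 1.03 Å (0.64).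

Where does the transition state lie? The transition state comes at 38% of the stretch of the path in which the bonds change. How high is that saddle point? The calculation gives a 6.2 kcal/mol barrier in electronic energy above the complex of the two partners at B3LYP-D3(BJ)/ma-def2-SVP (with p functions on hydrogen) in a conductor-like polarizable continuum model of water. Beside that figure stands a 7.2 kcal/mol barrier in electronic energy above the complex of the two partners at ωB97M-V/def2-TZVP//B3LYP-D3(BJ)/ma-def2-SVP (with p functions on hydrogen) in a conductor-like polarizable continuum model of water.

How far have the bonds gone at that point? The four forming and breaking bonds have made 40% of their change in bond order at the transition state, on average: by that measure (under 40% early, over 60% late) it is central; where it lies on the way, in per cent of the stretch, is another measure. And H4, shared between O2 and N4? At the transition state, H4-O2 and H4-N4 are about equally far along. And H2: does it cross on its own schedule, or do its two bonds move as one? Along the path O7-H2 and O2-H2 change together.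

What is left of H4-N4 and O2-H2 past the transition state? At 75% of the stretch of the path in which the bonds change the electronic energy at B3LYP-D3(BJ)/ma-def2-SVP (with p functions on hydrogen) in a conductor-like polarizable continuum model of water is 8.7 kcal/mol below the complex of the two partners, with H4-O2 at 0.99 Å (bond order 0.74), O7-H2 at 1.00 Å (0.70), H4-N4 at 1.74 Å (0.13), O2-H2 at 1.60 Å (0.16). At 75% of that stretch the path is not yet at its end: the energy there lies 5.7 kcal/mol above the minimum at the product end of the path. Next comes a reaction energy in electronic energy between the minima at the two ends of the path at B3LYP-D3(BJ)/ma-def2-SVP (with p functions on hydrogen) in a conductor-like polarizable continuum model of water that comes to -14.4 kcal/mol.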